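The step as drawn is `C[C:7]1(C)[C:2](=O)[CH2:1][C@@H:4]1N>>C[C:7](C)=[CH:4]N.O=[C:2]=[CH2:1]`, and the groups at its reacting atoms can be read from the left-hand side: in the cyclobutanone `C[C:7]1(C)[C:2](=O)[CH2:1][C@@H:4]1N`, C2 is the ketone carbon, C7 next to it bears two methyl groups, C4 bears an amino group and one hydrogen, and C1 is a methylene between C2 and C4. Two carbon-carbon bonds break and two carbon-carbon single bonds become double bonds: this step and the other members of its class, steps that start from one molecule, taken from two public data sets and computed anew, share this pattern of bonds. For the class it counts which bonds change and which of them share an atom, nothing else in the molecule; no member has more than 10 non-hydrogen atoms. The ring runs C7, C2, C1, C4 and back to C7, and all four of its atoms are reacting atoms. The ketone carbon C2 and the amine carbon C4 are not bonded to each other; C7 and C1 link them. C7-C2 and C4-C1 stand opposite each other in the ring, share no atom, and both break. One molecule gives two. C7-C4 rises to a double bond in the enamine `C[C:7](C)=[CH:4]N`, where C4 bears the amino group and one hydrogen and C7 bears the two methyl groups. C1-C2 rises to a double bond in ketene `O=[C:2]=[CH2:1]`, where C2 bears the oxygen and C1 is a methylene end. C4 is the one stereocentre as drawn, and the enamine has none. On geometries from B3LYP-D3(BJ)/def2-SVP throughout: electronic energies in the gas phase, with barriers from the minimum at the reactant end of the path. 32.3 kcal/mol at B3LYP/def2-SVP, 31.5 kcal/mol at B3LYP-D3(BJ)/def2-SVP: this step's barrier moves by -0.8 kcal/mol between the two. Of its class 67 steps are computed alike: for them that move has a median of -0.5 kcal/mol, and eight of ten lie between -1.0 kcal/mol and -0.1 kcal/mol: this step lies inside that span. The class's median move is small, -0.5 kcal/mol, so it is the allowance that counts; for a next step computed alike expect the barrier at B3LYP-D3(BJ)/def2-SVP within 0.5 kcal/mol of its barrier at B3LYP/def2-SVP plus the class's median: of the steps counted, eight of ten or more bear that out. Taken as it is, this step's barrier at B3LYP/def2-SVP misses the one at B3LYP-D3(BJ)/def2-SVP by 0.8 kcal/mol; the sum with the median, 31.8 kcal/mol, is 0.3 kcal/mol off, within the allowance. The 67 steps counted include this step.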